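How far along its path does this step stand at the transition state, and how high is the climb to get there? I start from the drawing: `CC[N+:5](=[CH2:1])[O-:4].C[CH:6]=[S:2]>>CC[N:5]1[CH2:1][S:2][C@H:6](C)[O:4]1`. As drawn, from left to right, this step is a 1,3-dipolar cycloaddition of a nitrone to a thiocarbonyl group. Partner A is `[CH2:1]=[N+:5]([O-:4])CC`, which bears C1, O4 and N5, and partner B is `C[CH:6]=[S:2]`, which bears S2 and C6.

I read the atoms one by one. N5 carries the ethyl group and a formal positive charge. O4 carries the formal negative charge. C1 is a methylene end. C6 carries a methyl group and sits in a double bond to S2. The drawn product has no formal charges.

Now the bonds. Two bonds form: C1-S2 and O4-C6. C1-N5 drops to a single bond. S2-C6 drops to a single bond. N5 already links C1 to O4, and S2 is already joined to C6, so a five-membered ring closes.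

That leaves me with open questions. How long are the new bonds at the saddle point? Do they grow at one pace? The reacting atoms form a ring of five atoms there, and the shape is exo. The optimised saddle point has lengths of 2.60 Å for C1-S2 and 2.07 Å for O4-C6 at the transition state. In the closed ring I find a C1-S2 distance of 1.87 Å at the product end of the path and an O4-C6 distance of 1.44 Å.

Distances alone are awkward for two different pairs of atoms, so I turn to bond orders. The bond orders are of Wiberg's kind, in the IAO basis and the charges are IAO charges, at B3LYP-D3(BJ)/def2-SVP. The bond order of C1-S2 at the transition state, 0.27, is smaller than that of O4-C6, 0.35. I want each as a share of its whole change. C1-S2 stands at 24% of its change in bond order at the transition state, and O4-C6 stands at 30% of its change in bond order. On average the two forming bonds stand at 27% of their change in bond order. For the balance between the two, I note a synchronicity of 0.89 at the transition state.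

What about the bonds whose order goes down? The same structure has a bond order of 1.49 for C1-N5 at the transition state, a bond order of 1.54 for S2-C6 and a bond order of 1.21 for N5-O4. I can place the saddle point now. This is an early transition state.

Does charge pass between the partners? I check one atom on each side. O4 has a charge of -0.50 e on O4 at the reactant end of the path, and then a charge of -0.43 e on O4 at the transition state. S2 has a charge of -0.12 e on S2 at the reactant end of the path, and then a charge of -0.18 e on S2 at the transition state.

Now I need energies. The level is M06-2X/def2-TZVP//B3LYP-D3(BJ)/def2-SVP in the gas phase and the energies are given in enthalpy, unless something else is named; a barrier is counted from the complex of the two partners. How high is the climb? The calculation gives a 2.5 kcal/mol barrier in enthalpy above the complex of the two partners at M06-2X/def2-TZVP//B3LYP-D3(BJ)/def2-SVP in the gas phase.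

What does it cost to bend each partner into shape? The electronic distortion energy of partner A at B3LYP-D3(BJ)/def2-SVP in the gas phase, 8.0 kcal/mol, is larger than that of partner B, 4.9 kcal/mol. Once bent, the partners meet with an electronic interaction energy of -21.0 kcal/mol between the two distorted partners at the transition state at B3LYP-D3(BJ)/def2-SVP in the gas phase.

One question remains: where does the step end? The path closes with a reaction energy of -25.8 kcal/mol in enthalpy between the minima at the two ends of the path at M06-2X/def2-TZVP//B3LYP-D3(BJ)/def2-SVP in the gas phase.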